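I start at the reactant end, with the drawn structures and nothing else. The step as drawn is `CC/[CH:8]=[N+:6](\C)[CH2-:1].CO/[CH:2]=[CH:4]/C>>CC[C@@H:8]1[N:6](C)[CH2:1][C@H:2](OC)[C@H:4]1C`. I read the left side partner by partner. One partner is `CC/[CH:8]=[N+:6](\C)[CH2-:1]`. Three atoms make its core, with N6 in the middle between C1 and C8. C8 carries an ethyl group and is double-bonded to N6. N6 carries a methyl group and the positive charge. C1 is a methylene end and carries the negative charge. The other partner is `CO/[CH:2]=[CH:4]/C`. C2 and C4 are joined by a double bond. C2 carries a methoxy group and C4 carries a methyl group.

As drawn, from left to right, this step is a 1,3-dipolar cycloaddition of an azomethine ylide to an alkene.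

Now the right side, `CC[C@H:8]1[C@H:4](C)[C@@H:2](OC)[CH2:1][N:6]1C`. I walk around its ring: N6, C1, C2, C4, C8, and back to N6. That makes five atoms. Each substituent stays where it was: the ethyl group on C8, the methyl group on N6, the methoxy group on C2, the methyl group on C4. I pair up the ends from this walk. C1 meets C2, and C8 meets C4. So two bonds form, C8-C4 and C1-C2. C8-N6 drops to a single bond. C4-C2 drops to a single bond. The path I follow is the exo one. Endo and exo go by the alkene's methyl group here, and not by its ether group.

Two things stay open for me: the place of the transition state on the path, and the order in which the two new bonds change. I fix the terms now. Unless something else is named, an energy here is an electronic energy at B3LYP-D3(BJ)/def2-SVP in the gas phase and a barrier is counted from the complex of the two partners. Also, bond orders are Wiberg bond orders in the IAO basis.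

I look at C8-C4 and C1-C2 on the climb. The point at 24% of the stretch of the path in which the bonds change has an electronic energy at B3LYP-D3(BJ)/def2-SVP in the gas phase of 2.9 kcal/mol above the complex of the two partners, with 2.51 Å for C8-C4 (bond order 0.18), 2.60 Å for C1-C2 (0.18).

Where does the transition state lie? The transition state comes at 31% of the stretch of the path in which the bonds change. At that transition state the calculation finds a barrier that comes to 3.1 kcal/mol in electronic energy above the complex of the two partners at B3LYP-D3(BJ)/def2-SVP in the gas phase. Right beside it stands a barrier that comes to 4.3 kcal/mol in electronic energy above the complex of the two partners at ωB97M-V/def2-TZVP//B3LYP-D3(BJ)/def2-SVP in the gas phase.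

Is that transition state early or late? Early or late is judged here by the bond orders: on average the two forming bonds have come 23% of their way at the transition state (early under 40%, late over 60%), which makes it early; the place on the way, in per cent of the stretch, is a second measure.

Do C8-C4 and C1-C2 change together, or one after the other? Along the path C8-C4 and C1-C2 change together. The path has a single stage.

I return to C8 and C4, and to C1 and C2, on the descent. The point at 96% of the stretch of the path in which the bonds change has an electronic energy at B3LYP-D3(BJ)/def2-SVP in the gas phase of 44.5 kcal/mol below the complex of the two partners, with 1.75 Å for C8-C4 (bond order 0.89), 1.70 Å for C1-C2 (0.91). From the point at 96% of that stretch the energy has 14.4 kcal/mol yet to fall to the minimum at the product end of the path. The calculation gives a -58.9 kcal/mol reaction energy in electronic energy between the minima at the two ends of the path at B3LYP-D3(BJ)/def2-SVP in the gas phase. For steps of this kind the more reliable ωB97M-V/def2-TZVP puts the reaction energy about 9 kcal/mol lower than B3LYP-D3(BJ)/def2-SVP does, which would make it about -68 kcal/mol for this step.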